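`CC(C)Oc1ccc(-[c:6]2[n:1][s:4][c:8](=O)[o:9]2)s1`

C6 carries a thiophene ring, and an isopropoxy group sits on that ring as well. C6 stands in a five-membered ring between N1 and O9. N1 is joined to S4, S4 to C8, and C8 closes the ring to O9 and carries a carbonyl oxygen. The whole change as drawn: `CC(C)Oc1ccc(-[c:6]2[n:1][s:4][c:8](=O)[o:9]2)s1>>CC(C)Oc1ccc([C:6]#[N+:1][S-:4])s1.O=[C:8]=[O:9]`. As drawn, from left to right, this step is a loss of carbon dioxide from a 1,3,4-oxathiazol-2-one to a nitrile sulfide.

Which bonds must go? Two break, C6-O9 and S4-C8. C8 leaves with O9 and the carbonyl oxygen, and C6, N1 and S4 remain on the thiophene side.

The forecaster reasoned that the two ring bonds would break in a single continuous motion with no open intermediate. It reasoned that S4-C8 would be the weakest bond in the ring and would run ahead along the path. The forecaster thought that C6-O9 would resist stretching because of partial double-bond character. It expected that bond to lengthen mostly after the transition state. The forecaster judged the nitrile sulfide a high-energy dipole, so the transition state should sit midway. The forecaster reasoned that the thiophene ring should donate into C6 and lower the barrier slightly.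

Those are claims, and a claim needs testing against the calculation. What follows is electronic energy at B3LYP-D3(BJ)/def2-SVP in the gas phase wherever nothing else is named, with each barrier counted from the minimum at the reactant end of the path. Bond orders are Wiberg bond orders in the IAO basis.

Where does the transition state lie? The transition state comes at 45% of the stretch of the path in which the bonds change.

And what stands at that point between C6 and O9, and between S4 and C8? At 45% of the stretch of the path in which the bonds change the electronic energy at B3LYP-D3(BJ)/def2-SVP in the gas phase is 33.1 kcal/mol above the minimum at the reactant end of the path, with C6-O9 at 2.05 Å (bond order 0.27), S4-C8 at 2.12 Å (0.58).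

How high is the saddle point? The calculation gives a barrier in electronic energy above the minimum at the reactant end of the path at ωB97M-V/def2-TZVP//B3LYP-D3(BJ)/def2-SVP in the gas phase that comes to 40.0 kcal/mol. Beside it stands a barrier in electronic energy above the minimum at the reactant end of the path at B3LYP-D3(BJ)/def2-SVP in the gas phase that comes to 33.1 kcal/mol. The blind forecast of 31.0 kcal/mol for the barrier in electronic energy above the minimum at the reactant end of the path at B3LYP-D3(BJ)/def2-SVP in the gas phase came out 2.1 kcal/mol too low.

As to where the saddle point falls, the blind forecast that the transition state would be central holds: the two breaking bonds have made 59% of their change in bond order at the transition state, on average: by that measure (under 40% early, over 60% late) it is central; where it lies on the way, in per cent of the stretch, is another measure.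

Which bond gives way ahead of the other, C6-O9 or S4-C8? The blind forecast that S4-C8 would change before C6-O9 along the path does not hold: along the path S4-C8 lags behind C6-O9. C6-O9 is further along than S4-C8 at the transition state. Taken bond by bond, C6-O9 reaches half of its change at 30% of the stretch of the path in which the bonds change, and S4-C8 reaches half of its change at 50% of that stretch.

And do the bonds change in one sweep or in two? The blind forecast that the path would run in one stage holds: along the path the bonds change in one stage.

Go on past the saddle point and ask again: how much is left of C6-O9 and S4-C8? At 99% of the stretch of the path in which the bonds change the electronic energy at B3LYP-D3(BJ)/def2-SVP in the gas phase is 18.3 kcal/mol above the minimum at the reactant end of the path, with C6-O9 at 2.53 Å (bond order 0.02), S4-C8 at 2.69 Å (0.11).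

The point at 99% of that stretch is not the path's end: its energy stands 10.2 kcal/mol above the minimum at the product end of the path. The whole step shows a reaction energy in electronic energy between the minima at the two ends of the path at B3LYP-D3(BJ)/def2-SVP in the gas phase that comes to 8.1 kcal/mol. On the same geometries the more reliable ωB97M-V/def2-TZVP gives this step a reaction energy of +17.7 kcal/mol.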